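Notes on the four ways this dipole can add to this alkene. Start with the drawing. The dipole is `O=C1CC[N+:5](=[CH2:4])[N-:6]1`: a five-membered ring in which the methylene end C4 is double-bonded to the positively charged N5, and N6, the negatively charged ring nitrogen, is bonded to N5 and to the ring carbonyl carbon. The alkene is `C/[CH:8]=[CH:7]/[N+](=O)[O-]`: C8 carries the methyl group, C7 carries the nitro group, and the two groups are trans.

Two bonds form, and the ends of the dipole can meet the alkene carbons in two ways. One pairing closes C4-C7 and N6-C8, leaving the nitro-bearing carbon at carbon: `O=C1CC[N+:5](=[CH2:4])[N-:6]1.C/[CH:8]=[CH:7]/[N+](=O)[O-]>>C[C@@H:8]1[N:6]2C(=O)CC[N:5]2[CH2:4][C@H:7]1[N+](=O)[O-]`. The other closes C4-C8 and N6-C7, leaving the nitro-bearing carbon at nitrogen: `O=C1CC[N+:5](=[CH2:4])[N-:6]1.C/[CH:8]=[CH:7]/[N+](=O)[O-]>>C[C@H:8]1[CH2:4][N:5]2CCC(=O)[N:6]2[C@@H:7]1[N+](=O)[O-]`. Each pairing comes in an exo and an endo form, named by the nitro group. That makes four paths from the same two molecules. C4-N5 drops to a single bond on all four, and C7-C8 drops to a single bond too.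

The forecaster reasoned that the nitro group would make C8 the electrophilic site and N6 the nucleophilic end of the dipole. It reasoned that pairing N6 with C8 and C4 with C7 would let the nitro group stabilise developing negative character. The forecaster expected that both paths with the nitro-bearing carbon at nitrogen would lie above the other two. The forecaster thought that an endo nitro group beside the small C4 end would cost little, and it expected the endo path to lie below the exo path there. The forecaster judged that an endo nitro group beside N6 would sit too close to the acyl ring, and it expected the exo path to lie below the endo path in that pairing.

Energies are given in electronic energy at ωB97M-V/def2-TZVP//B3LYP-D3(BJ)/def2-SVP in the gas phase and a barrier is counted from the separated molecules, unless something else is named. On the four barriers: the blind forecast that the barriers would rise in the order the endo nitro-bearing carbon at carbon path, the exo nitro-bearing carbon at carbon path, the exo nitro-bearing carbon at nitrogen path and the endo nitro-bearing carbon at nitrogen path does not hold: in rising order of the barrier in electronic energy above the separated molecules at ωB97M-V/def2-TZVP//B3LYP-D3(BJ)/def2-SVP in the gas phase: the endo nitro-bearing carbon at carbon path, 1.2 kcal/mol; the exo nitro-bearing carbon at carbon path, 6.2 kcal/mol, and the endo nitro-bearing carbon at nitrogen path, 6.6 kcal/mol, about the same; the exo nitro-bearing carbon at nitrogen path, 9.2 kcal/mol.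

Next, the two forming bonds at each saddle point, by length and by how far each has come. The bond orders are of Wiberg's kind, in the IAO basis, at B3LYP-D3(BJ)/def2-SVP.

Start with the exo nitro-bearing carbon at carbon path. Its saddle point shows 2.22 Å for C4-C7 and 2.11 Å for N6-C8 at the transition state of the exo nitro-bearing carbon at carbon path. C4-C7 has covered 35% of the way to its product bond order, and N6-C8 has covered 40% of the way to its product bond order. N6-C8 and C4-C7 are about equally far along at the transition state of the exo nitro-bearing carbon at carbon path.

Now the exo nitro-bearing carbon at nitrogen path. The optimised structure has 2.04 Å for C4-C8 and 2.30 Å for N6-C7 at the transition state of the exo nitro-bearing carbon at nitrogen path. C4-C8 has covered 48% of the way to its product bond order, and N6-C7 has covered 26% of the way to its product bond order. C4-C8 is further along than N6-C7 at the transition state of the exo nitro-bearing carbon at nitrogen path.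

The endo nitro-bearing carbon at nitrogen path comes next. Its saddle point has 2.00 Å for C4-C8 and 2.46 Å for N6-C7 at the transition state of the endo nitro-bearing carbon at nitrogen path. C4-C8 has covered 50% of the way to its product bond order, and N6-C7 has covered 19% of the way to its product bond order. C4-C8 is further along than N6-C7 at the transition state of the endo nitro-bearing carbon at nitrogen path.

That leaves the endo nitro-bearing carbon at carbon path. Here the saddle point shows 2.27 Å for C4-C7 and 2.00 Å for N6-C8 at the transition state of the endo nitro-bearing carbon at carbon path. C4-C7 has covered 32% of the way to its product bond order, and N6-C8 has covered 43% of the way to its product bond order.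

Over the whole set, the transition state is early in all four paths.

Now the energies of the two paths with the nitro-bearing carbon at carbon: the barrier in electronic energy above the separated molecules at ωB97M-V/def2-TZVP//B3LYP-D3(BJ)/def2-SVP in the gas phase of the exo nitro-bearing carbon at carbon path lies 5.0 kcal/mol above that of the endo nitro-bearing carbon at carbon path. The endo nitro-bearing carbon at carbon path is favoured over the exo nitro-bearing carbon at carbon path, of the paths computed. Across the two endo paths, the barrier in electronic energy above the separated molecules at ωB97M-V/def2-TZVP//B3LYP-D3(BJ)/def2-SVP in the gas phase of the endo nitro-bearing carbon at carbon path lies 5.4 kcal/mol below that of the endo nitro-bearing carbon at nitrogen path. The series spans a range of 8.0 kcal/mol between the lowest and the highest value of the barrier in electronic energy above the separated molecules at ωB97M-V/def2-TZVP//B3LYP-D3(BJ)/def2-SVP in the gas phase in the series.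

Now the far side of each path: in rising order of the reaction energy in electronic energy between the separate, relaxed molecules of the two sides at ωB97M-V/def2-TZVP//B3LYP-D3(BJ)/def2-SVP in the gas phase: the endo nitro-bearing carbon at nitrogen path, -46.3 kcal/mol, and the exo nitro-bearing carbon at nitrogen path, -46.3 kcal/mol, about the same; the endo nitro-bearing carbon at carbon path, -44.8 kcal/mol, and the exo nitro-bearing carbon at carbon path, -44.1 kcal/mol, about the same.

Does the reaction energy go along with the barrier here?

Among the four paths, in every pair that differs in both, the lower barrier in electronic energy above the separated molecules at ωB97M-V/def2-TZVP//B3LYP-D3(BJ)/def2-SVP in the gas phase goes with the higher reaction energy between the separate, relaxed molecules of the two sides; in two further pairs the barrier differs though the reaction energy does not.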